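`[H]/N=[C:3](\[C:7](C)=O)[CH2:6][C:5](N)=O`

Four atoms, C3, C6, C5 and C7, make up the ring in which the bonds change at the saddle point of this step: `[H]/N=[C:3](\[C:7](C)=O)[CH2:6][C:5](N)=O>>N=[C:3]=[CH2:6].C[C:7](=O)[C:5](N)=O`. Sorted by what happens to the bonds, this step stands with steps that start from one molecule, from two public data sets, recomputed at one level, in which likewise a carbon-carbon bond forms, two carbon-carbon bonds break and a carbon-carbon single bond becomes a double bond. Of a structure only the changing bonds, and which of them have an atom in common, decide on membership; 10 non-hydrogen atoms is the largest member's size.

The reactant `[H]/N=[C:3](/[CH2:6][C:5](N)=O)[C:7](C)=O` is an open chain with three functional groups along it. C3 is an imine carbon: it has a double bond to a nitrogen bearing one hydrogen, and single bonds to C7 and C6. C7 is the carbonyl carbon of an acetyl group, bearing its oxygen and a methyl group. C6 is a methylene carbon with two hydrogens, and it links C3 to C5. C5 is the carbonyl carbon of a primary amide, bearing its oxygen and an amino group. The two carbonyl carbons, C7 and C5, are the ones that change partners. The C7-C3 bond breaks, taking the acetyl carbon off the imine carbon. The C6-C5 bond breaks, taking the amide carbon off the methylene carbon. The C5-C7 bond forms between the two carbonyl carbons, and the one molecule becomes two. One product is the keto amide `C[C:7](=O)[C:5](N)=O`, in which the new C5-C7 bond joins a ketone carbon directly to an amide carbon. The other is the ketenimine `[CH2:6]=[C:3]=N`: C6-C3 rises to a double bond, so C3 now bears two double bonds, one to nitrogen and one to C6.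

In this class one molecule passes through the saddle point; its barriers here are measured from the minimum at the reactant end of the path, at B3LYP-D3(BJ)/def2-SVP, on that level's own geometries and harmonic frequencies, the gas ideal at 1 atm, 298.15 K. The Gibbs free energy of activation is the electronic barrier plus the changes in zero-point energy and thermal enthalpy, plus the entropy term, which is minus the temperature times the change in entropy. A correction of -1.6 kcal/mol leads from this step's barrier of 94.3 kcal/mol in electronic energy to 92.7 kcal/mol in free energy. Counted over 406 of the class's steps, the correction has a median of -2.1 kcal/mol; the middle four fifths reach from -3.5 kcal/mol to -1.0 kcal/mol; the step told here lies inside that range. With only the electronic barrier of a further step in hand: take off 2.1 kcal/mol, keep 1.4 kcal/mol as margin; at least four of five counted steps lay inside. Here: 92.2 kcal/mol with the median correction, 92.7 kcal/mol by the calculation: 0.5 kcal/mol apart, inside the margin.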